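`C[Si](C)(C)C[C-:2]([N+:7]#[C:6]C)[C:5](C)=[O:3]>>C[Si](C)(C)C[c:2]1[n:7][c:6](C)[o:3][c:5]1C`

`C[C:6]#[N+:7][C-:2](C)[C:5](C)=[O:3]>>C[c:6]1[n:7][c:2](C)[c:5](C)[o:3]1`

Read from left to right, both reactions drawn here are of one class: each is a ring closure of a C-acyl nitrile ylide to an oxazole.

The reacting skeleton is the same in the (trimethylsilyl)methyl member and the methyl member: a methyl group stands on C6, C6 is triple-bonded to N7, N7 is joined to C2, and C2 carries an acetyl group with C5 as its carbonyl carbon and O3 as its oxygen. The formal charges are plus on N7 and minus on C2. One bond forms, C6-O3, and it closes the ring; no bond breaks. In the same step, C5-O3 drops to a single bond, C2-C5 rises to a double bond, and C6-N7 changes from a triple to a double bond, which leaves both atoms of the former charge pair uncharged. The one group that is changed is the other substituent on C2. In the methyl member it is a methyl group; in the (trimethylsilyl)methyl member it is a methylene carbon bonded to a silicon atom that carries three methyl groups. This group therefore sits on C2, an end of C2-C5 and a neighbour of C5 and N7, and outside the new bond C6-O3. Each product is a neutral five-membered oxazole. Its ring runs O3, C6, N7, C2, C5 and back to O3, with methyl groups on C6 and C5 and the changed group on C2.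

The energies at both levels rest on the geometries optimised at B3LYP-D3(BJ)/def2-SVP; a barrier means, for both members, the height above the reactant at its lowest located minimum; at 1.0 kcal/mol or less a gap counts as too close to call; every barrier below is an electronic energy in the gas phase.

At B3LYP-D3(BJ)/def2-SVP, the (trimethylsilyl)methyl member has a barrier of 5.2 kcal/mol and the methyl member one of 2.1 kcal/mol: the methyl member has the lower barrier, by 3.1 kcal/mol.

At ωB97M-V/def2-TZVP the calculation gives 3.9 kcal/mol for the (trimethylsilyl)methyl member and 1.4 kcal/mol for the methyl member; the gap is 2.5 kcal/mol, and the lower barrier is the methyl member's.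

Between B3LYP-D3(BJ)/def2-SVP and ωB97M-V/def2-TZVP the two barriers move by -1.3 kcal/mol (the (trimethylsilyl)methyl member) and -0.7 kcal/mol (the methyl member); the gap between the two, counted as the methyl member's barrier less the (trimethylsilyl)methyl member's, changes from -3.1 kcal/mol to -2.5 kcal/mol, by 0.6 kcal/mol.

Across 38 counted pairs of 39 reactions in this class, by size, the median move is 0.8 kcal/mol for a barrier and 0.7 kcal/mol for a gap, and eight gaps of ten move by 1.1 kcal/mol or less; counted over the 22 pairs whose gap is called at B3LYP-D3(BJ)/def2-SVP: the same order at ωB97M-V/def2-TZVP in 11, the other order in none, too close to call in 11; this pair is one of those counted.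

As for a further pair of this class, the gap at ωB97M-V/def2-TZVP is usually found within 1.1 kcal/mol of the gap at B3LYP-D3(BJ)/def2-SVP; the barriers themselves move somewhat further: 0.8 kcal/mol in the median against 0.7 kcal/mol, less than twice as far; how true either level is lies outside these numbers.

With 0.6 kcal/mol, the move of this pair's gap lies within the allowance of 1.1 kcal/mol; and the order stands: the lower barrier is the methyl member's at B3LYP-D3(BJ)/def2-SVP and at ωB97M-V/def2-TZVP.

How often such an estimate holds was counted on some computed cases of the class; for further cases it may hold less often.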